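Take nothing on trust, and begin with what the drawing itself demands: `C/[CH:7]=[N+:1](/C)[O-:4].C/[CH:3]=[CH:6]\C1OCCO1>>C[C@@H:7]1[N:1](C)[O:4][C@H:6](C2OCCO2)[C@@H:3]1C`. Two bonds must form, C7-C3 and O4-C6. Nothing in the drawing comes apart. C7-N1 drops to a single bond, and so does C3-C6.

The step drawn here, read from left to right, is a 1,3-dipolar cycloaddition of a nitrone to an alkene.

A sceptic checks the drawing atom by atom. In the nitrone, C7 carries a methyl group and one hydrogen, and its double bond goes to N1. N1 carries another methyl group and O4, with the formal plus charge on N1 and the formal minus charge on O4. In the alkene, C3 and C6 share the double bond. C3 carries a methyl group, and C6 carries a ring. That ring has five atoms, two of them oxygen, and it stands unchanged on both sides of the arrow.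

Now follow the labels round the new connections: C7 to N1, N1 to O4, O4 to C6, C6 to C3, and C3 back to C7. The drawn product thus holds a new ring of five atoms beside the old one. The formal charges on N1 and O4 are gone on the right-hand side. The transition state in this calculation is the exo one, with methyl as the reference group.

So much for the drawing; the calculation has to speak for the rest. The setting, unless another is named: electronic energy, B3LYP-D3(BJ)/def2-SVP, the gas phase, with a barrier measured from the complex of the two partners. The bond orders are of Wiberg's kind, in the IAO basis.

How far apart do C7 and C3 stand, and O4 and C6, near the start of the stretch in which the bonds change? 3% into the stretch of the path in which the bonds change, the electronic energy at B3LYP-D3(BJ)/def2-SVP in the gas phase stands at 7.1 kcal/mol above the complex of the two partners; C7-C3 is 2.73 Å long (bond order 0.06), O4-C6 is 2.55 Å long (0.06).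

Now the crest of the path: where does the transition state lie? The transition state is reached at 47% of the stretch of the path in which the bonds change.

And how high is it? The calculation finds a barrier that comes to 17.9 kcal/mol above the complex of the two partners, in electronic energy at B3LYP-D3(BJ)/def2-SVP in the gas phase. Beside it stands a barrier that comes to 22.1 kcal/mol above the complex of the two partners, in electronic energy at ωB97M-V/def2-TZVP//B3LYP-D3(BJ)/def2-SVP in the gas phase.

How far have C7-C3 and O4-C6 come at that crest? The two forming bonds have made 38% of their change in bond order at the transition state, on average: by that measure (under 40% early, over 60% late) it is early; where it lies on the way, in per cent of the stretch, is another measure. Along the path the bonds change in one stage.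

What do C7-C3 and O4-C6 look like in the middle of the stretch? 51% into the stretch of the path in which the bonds change, the electronic energy at B3LYP-D3(BJ)/def2-SVP in the gas phase stands at 17.7 kcal/mol above the complex of the two partners; C7-C3 is 2.12 Å long (bond order 0.46), O4-C6 is 2.12 Å long (0.38).

At 51% of that stretch the path is not yet at its end: the energy there lies 38.2 kcal/mol above the minimum at the product end of the path. The step as a whole comes out with a -20.5 kcal/mol reaction energy between the minima at the two ends of the path, in electronic energy at B3LYP-D3(BJ)/def2-SVP in the gas phase.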